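The bonds to account for are those of `C=C[C:8]#[N+:3][O-:1].C1CC1[C:2]#[CH:6]>>C=C[c:8]1[n:3][o:1][cH:6][c:2]1C1CC1`. C8-C2 forms and O1-C6 forms. C8 carries the vinyl group and C2 carries the cyclopropyl group. As drawn, nothing breaks outright: C8-N3 and C2-C6, triple in the reactants, stay joined inside the new ring. That ring, as drawn in the product, holds C8, N3, O1, C6 and C2, five atoms in all. As drawn, from left to right, this step is a 1,3-dipolar cycloaddition of a nitrile oxide to an alkyne.

What has to be known next? How high is the saddle point between the two molecules and this ring? And what exactly does that height count, given that one saddle point can carry several correct numbers?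

A height needs its terms fixed. Here, unless something else is named, an energy here is an electronic energy at ωB97M-V/def2-TZVP on geometries from B3LYP-D3(BJ)/def2-SVP in the gas phase and a barrier is counted from the separated molecules. On that footing the calculation finds a barrier that comes to 17.2 kcal/mol in electronic energy above the separated molecules at ωB97M-V/def2-TZVP//B3LYP-D3(BJ)/def2-SVP in the gas phase.

A bare electronic energy leaves the vibrations aside, and a sceptic asks what they do. With zero-point energy included, the saddle point stands at a barrier that comes to 18.0 kcal/mol in electronic energy with zero-point energy above the separated molecules at ωB97M-V/def2-TZVP//B3LYP-D3(BJ)/def2-SVP in the gas phase. Put as a shift, the barrier, counted from the separated molecules, moves by 0.8 kcal/mol when electronic energy with zero-point energy takes the place of electronic energy at B3LYP-D3(BJ)/def2-SVP in the gas phase: the two values count as about the same.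

What about the enthalpy? The enthalpy of activation is the enthalpy of the saddle point minus that of the separated reactants. The computed value is a barrier that comes to 17.5 kcal/mol in enthalpy above the separated molecules at ωB97M-V/def2-TZVP//B3LYP-D3(BJ)/def2-SVP in the gas phase. As a shift, the barrier, counted from the separated molecules, moves by 0.3 kcal/mol when enthalpy takes the place of electronic energy at B3LYP-D3(BJ)/def2-SVP in the gas phase: the two values count as about the same.

Free energy asks for two further choices, a treatment of the low modes and a standard state, and each has to be named. The harmonic treatment gives a barrier that comes to 29.8 kcal/mol in free energy (harmonic, 1 atm) above the separated molecules at ωB97M-V/def2-TZVP//B3LYP-D3(BJ)/def2-SVP in the gas phase. The other treatment of the low modes gives a barrier that comes to 30.5 kcal/mol in free energy (low modes after Grimme, 1 atm) above the separated molecules at ωB97M-V/def2-TZVP//B3LYP-D3(BJ)/def2-SVP in the gas phase. On the other standard state, the harmonic treatment gives a barrier that comes to 27.9 kcal/mol in free energy (harmonic, 1 M) above the separated molecules at ωB97M-V/def2-TZVP//B3LYP-D3(BJ)/def2-SVP in the gas phase. The low-mode treatment on that same standard state gives a barrier that comes to 28.6 kcal/mol in free energy (low modes after Grimme, 1 M) above the separated molecules at ωB97M-V/def2-TZVP//B3LYP-D3(BJ)/def2-SVP in the gas phase.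

How far does the number depend on the method? Hold the geometries still and ask again. In the calculation, with the saddle point and the minima on both sides kept as optimised at B3LYP-D3(BJ)/def2-SVP, the barrier in electronic energy above the separated molecules in the gas phase comes to 12.9 kcal/mol at B3LYP-D3(BJ)/def2-SVP, 11.2 kcal/mol at B3LYP-D3(BJ)/6-31G(d), 15.4 kcal/mol at PBE0-D3(BJ)/def2-TZVP, 19.3 kcal/mol at ωB97X-D/def2-TZVP and 17.2 kcal/mol at ωB97M-V/def2-TZVP. Each of these can be read against the method that made the geometries. Staying with the same functional, going from B3LYP-D3(BJ)/def2-SVP to B3LYP-D3(BJ)/6-31G(d)//B3LYP-D3(BJ)/def2-SVP, in electronic energy in the gas phase, lowers the barrier, counted from the separated molecules, by 1.7 kcal/mol. Turning to another functional, going from B3LYP-D3(BJ)/def2-SVP to PBE0-D3(BJ)/def2-TZVP//B3LYP-D3(BJ)/def2-SVP, in electronic energy in the gas phase, raises the barrier, counted from the separated molecules, by 2.5 kcal/mol. With a third functional, going from B3LYP-D3(BJ)/def2-SVP to ωB97X-D/def2-TZVP//B3LYP-D3(BJ)/def2-SVP, in electronic energy in the gas phase, raises the barrier, counted from the separated molecules, by 6.4 kcal/mol.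

One question on the surroundings remains: what happens once the molecules sit in a continuum? One solvent comes first: at B3LYP-D3(BJ)/def2-SVP, in electronic energy, a conductor-like polarizable continuum model of acetonitrile in place of the gas phase raises the barrier, counted from the separated molecules, by 2.0 kcal/mol. Likewise, at B3LYP-D3(BJ)/def2-SVP, in electronic energy, the SMD (solvation model based on density) continuum model of acetonitrile in place of the gas phase raises the barrier, counted from the separated molecules, by 2.3 kcal/mol. A second solvent comes next: at B3LYP-D3(BJ)/def2-SVP, in electronic energy, a conductor-like polarizable continuum model of toluene in place of the gas phase raises the barrier, counted from the separated molecules, by 1.1 kcal/mol. Likewise, at B3LYP-D3(BJ)/def2-SVP, in electronic energy, the SMD (solvation model based on density) continuum model of toluene in place of the gas phase raises the barrier, counted from the separated molecules, by 2.1 kcal/mol.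

Where does the path lead once the ring has closed? The step shows a -77.6 kcal/mol reaction energy in electronic energy between the minima at the two ends of the path at ωB97M-V/def2-TZVP//B3LYP-D3(BJ)/def2-SVP in the gas phase. The same minima give a -72.6 kcal/mol reaction energy in electronic energy between the minima at the two ends of the path at B3LYP-D3(BJ)/def2-SVP in the gas phase.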